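Let us draw the two partners side by side. On the left stands `C1CC1[N+:7](=[CH2:8])[O-:5]`. N7 carries a formal positive charge and the cyclopropyl group, O5 sits on N7 with a formal negative charge, and C8 is a methylene end, double-bonded to N7. On the right stands `CN(C)[CH:3]=[CH2:2]`. C3 bears the dimethylamino group and one hydrogen, and C2 is again a methylene end, double-bonded to C3. So each partner offers one methylene end, and the substituents sit next door: the cyclopropyl group on N7, the dimethylamino group on C3 itself.

Written out, the whole step is `C1CC1[N+:7](=[CH2:8])[O-:5].CN(C)[CH:3]=[CH2:2]>>CN(C)[C@H:3]1[O:5][N:7](C2CC2)[CH2:8][CH2:2]1`. As drawn, from left to right, this step is a 1,3-dipolar cycloaddition of a nitrone to an alkene.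

Read across the two partners, the drawn pairing is C8 with C2 and O5 with C3, so the methylene ends join each other and O5 joins the carbon that bears the dimethylamino group. Two bonds form, C8-C2 and O5-C3. C8-N7 drops to a single bond, and so does C2-C3. The product, `CN(C)[C@@H]1CCN(C2CC2)O1`, holds a ring of five atoms, with the dimethylamino group and the cyclopropyl group both still in place. We follow the exo path, with the dimethylamino group as the reference group.

Two conventions go on the board now: the level is B3LYP-D3(BJ)/def2-SVP in the gas phase, the energies are given in electronic energy and a barrier is counted from the complex of the two partners, unless something else is named. The bond orders are of Wiberg's kind, in the IAO basis and the charges are IAO charges.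

We start walking from the reactant end and put a finger on the pairs C8-C2 and O5-C3; at 1% of the stretch of the path in which the bonds change, the electronic energy at B3LYP-D3(BJ)/def2-SVP in the gas phase is 4.7 kcal/mol above the complex of the two partners, with C8-C2 at 2.71 Å (bond order 0.06), O5-C3 at 2.71 Å (0.04).

Where does the transition state lie? The transition state is reached at 39% of the stretch of the path in which the bonds change. How far have the two forming bonds come there? At the transition state the two forming bonds stand, on average, at 35% of their change in bond order; under 40% counts as early and over 60% as late, so it is early; the per cent of the stretch measures something else, the place on the way. And how high is that point? The climb comes out as a 13.2 kcal/mol barrier above the complex of the two partners, in electronic energy at B3LYP-D3(BJ)/def2-SVP in the gas phase. Right beside it stands a 17.0 kcal/mol barrier above the complex of the two partners, in electronic energy at ωB97M-V/def2-TZVP//B3LYP-D3(BJ)/def2-SVP in the gas phase. The path runs in one stage.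

We go on past the saddle point and keep our finger on the same pairs, C8-C2 and O5-C3, and at 74% of the stretch of the path in which the bonds change, the electronic energy at B3LYP-D3(BJ)/def2-SVP in the gas phase is 1.3 kcal/mol below the complex of the two partners, with C8-C2 at 1.59 Å (bond order 0.92), O5-C3 at 2.02 Å (0.51). From the point at 74% of that stretch the energy has 18.2 kcal/mol yet to fall to the minimum at the product end of the path. The calculation gives a reaction energy of -19.5 kcal/mol between the minima at the two ends of the path, in electronic energy at B3LYP-D3(BJ)/def2-SVP in the gas phase.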